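Which bonds have to be made and broken in `CC(C)(c1cc(F)cc(F)c1)[CH:8]=[O+:3][BH3-:1]>>CC(C)(c1cc(F)cc(F)c1)[CH2:8][O:3][BH2:1]`, and what does each side of this step look like?

H1-C8 forms and B1-H1 breaks. The step drawn here, read from left to right, is a hydride shift from boron to carbon in the Lewis adduct of a borane and a carbonyl compound. Take the left side first. The reactant is that adduct, built from an aldehyde and borane: B1 carries three hydrogens, H1 among them, and is bonded to O3, and O3 is joined to C8 by a double bond. Formal charges stand on two neighbouring atoms, minus on B1 and plus on O3. C8 carries one hydrogen of its own and one carbon substituent. The attached carbon of that substituent bears two methyl groups and a phenyl ring, and the ring has a fluorine atom at each of its two meta positions. On the right side stands a neutral molecule with no formal charges. C8 now carries two hydrogens, the one it had and the former H1, and C8-O3 drops to a single bond. O3 links C8 to B1, and B1 bears two hydrogens and has three bonds in all.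

The energies are electronic, in the gas phase; each reaction energy is taken between the reactant and the product, each at its lowest located minimum; one set of geometries, optimised at B3LYP-D3(BJ)/def2-SVP, serves both levels. This step's reaction energy is -41.8 kcal/mol at M06-2X/def2-TZVP and -39.2 kcal/mol at ωB97M-V/def2-TZVP; that is a shift of +2.6 kcal/mol. In this class, with 253 steps counted, the shift has a median of +2.2 kcal/mol, eight of ten from +1.8 kcal/mol to +2.6 kcal/mol; this step is among those counted and lies at the upper end of that span. For a further step in this class, add 2.2 kcal/mol to the value at M06-2X/def2-TZVP, and the result estimates that step's reaction energy at ωB97M-V/def2-TZVP; 0.4 kcal/mol is the margin, that span's farthest reach from its median; what the margin covers is the shift's spread among the counted steps, not the error of either level. Worked on this step, -41.8 kcal/mol plus 2.2 kcal/mol makes -39.6 kcal/mol; the calculation at ωB97M-V/def2-TZVP has -39.2 kcal/mol, a gap of 0.4 kcal/mol, inside the margin.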